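`N#Cc1cccc(/[CH:6]=[CH:5]/[CH2:1][B:8](F)F)c1`

What happens to the difluoroboryl compound drawn here, and how high is the climb?

Let us start with what sits where. B8 carries two fluorines and is bonded to C1, a methylene carbon. C1 is bonded to C5, and C5 is joined by a double bond to C6. C6 carries the aryl ring, and the ring has a cyano group in the meta position. On the other side of the arrow, B8 stands on C6 and C1 has become the end of a vinyl group. Here is the step as drawn: `N#Cc1cccc(/[CH:6]=[CH:5]/[CH2:1][B:8](F)F)c1>>N#Cc1cccc([C@H:6]([CH:5]=[CH2:1])[B:8](F)F)c1`.

The step drawn here, read from left to right, is a 1,3-borotropic shift of an allylboron compound.

Reading the two sides against each other, B8-C6 forms and B8-C1 breaks, while C5-C6 drops to a single bond and C1-C5 rises to a double bond. The cyano group and the fluorines stay where they are.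

Now think as a forecaster would, with the structures alone. One would expect the empty orbital on boron to bridge both ends of the allyl unit in a cyclic arrangement. The forecaster reasoned that the shift would be one concerted motion with a single transition state and no intermediate. The forecaster expected the two boron-carbon bonds to change in step, since the empty orbital would accept the allyl electrons throughout. In the forecaster's view the transition state should be central. The forecaster argued that the fluorines would donate lone-pair density into that orbital and push the barrier up. The forecaster thought that the aryl ring on C6 would ease the new bond.

Now to the calculation: the level is B3LYP-D3(BJ)/def2-SVP in the gas phase, the energies are given in electronic energy and a barrier is counted from the minimum at the reactant end of the path, unless something else is named. As for the bonds, the bond orders are of Wiberg's kind, in the IAO basis and the charges are IAO charges.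

How many stages does the path have? The blind forecast that the path would run in one stage holds: the path has a single stage.

The two bonds to watch are B8-C6 and B8-C1. 2% of the way along the stretch of the path in which the bonds change, the electronic energy at B3LYP-D3(BJ)/def2-SVP in the gas phase lies 12.6 kcal/mol above the minimum at the reactant end of the path; B8-C6 measures 2.51 Å (bond order 0.09), B8-C1 measures 1.57 Å (0.93).

Where does the transition state lie? The transition state is reached at 57% of the stretch of the path in which the bonds change. The blind forecast that the transition state would be central holds: the two forming and breaking bonds have made 53% of their change in bond order at the transition state, on average: by that measure (under 40% early, over 60% late) it is central; where it lies on the way, in per cent of the stretch, is another measure.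

How high is it? The calculation gives a barrier that comes to 31.6 kcal/mol in electronic energy above the minimum at the reactant end of the path at ωB97M-V/def2-TZVP//B3LYP-D3(BJ)/def2-SVP in the gas phase. The path's own figure is a barrier that comes to 32.8 kcal/mol in electronic energy above the minimum at the reactant end of the path at B3LYP-D3(BJ)/def2-SVP in the gas phase. The blind forecast of 24.0 kcal/mol for the barrier in electronic energy above the minimum at the reactant end of the path at B3LYP-D3(BJ)/def2-SVP in the gas phase was 8.8 kcal/mol too low.

Do the two boron-carbon bonds change together or one after the other? B8-C6 is half changed at 53% of the stretch of the path in which the bonds change. B8-C1 is half changed at 57% of that stretch. The blind forecast that the two bonds would change together along the path is left without a verdict here.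

Back to B8-C6 and B8-C1, this time at the other end of the stretch. 97% of the way along the stretch of the path in which the bonds change, the electronic energy at B3LYP-D3(BJ)/def2-SVP in the gas phase lies 16.0 kcal/mol above the minimum at the reactant end of the path; B8-C6 measures 1.58 Å (bond order 0.89), B8-C1 measures 2.47 Å (0.11).

The path goes on beyond the point at 97% of that stretch: the energy there is still 9.3 kcal/mol above the minimum at the product end of the path. The step carries a reaction energy that comes to 6.7 kcal/mol in electronic energy between the minima at the two ends of the path at B3LYP-D3(BJ)/def2-SVP in the gas phase.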